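In the step `CO[C:7](=O)[CH:3]=[O:4]>>CO[C:7](=O)[O+:4]=[CH-:3]`, which bonds change between the labelled atoms, and what barrier does the step carry? C7 is the carbonyl carbon of the ester group, with the methoxy group and the carbonyl oxygen on it, and it is joined directly to C3. C3 is an aldehyde carbon: it bears one hydrogen and the double bond to O4. In this step, as in every member of its class, a carbon-oxygen bond forms and a carbon-carbon bond breaks; the members are steps that start from one molecule, all from two public data sets and recomputed here. Of a structure only the changing bonds, and which of them have an atom in common, decide on membership; 9 non-hydrogen atoms is the largest member's size. The reactant is methyl glyoxylate, a single molecule with two neighbouring carbonyl carbons and no formal charge on any atom. The new bond is C7-O4, between the ester carbon and the aldehyde oxygen. C7-C3, the one carbon-carbon bond of the molecule, breaks. At the saddle point C7, C3 and O4 form a ring of three atoms. In the product O4 stands in the chain between C7 and C3, and C7 now bears three oxygen atoms: the methoxy oxygen, the carbonyl oxygen and O4. O4, bonded to C7 and doubly bonded to C3, bears a formal positive charge, and C3, with its hydrogen, bears a formal negative charge. Electronic energies in the gas phase, barriers from the minimum at the reactant end of the path; both levels on geometries from B3LYP-D3(BJ)/def2-SVP. From M06-2X/def2-TZVP to ωB97M-V/def2-TZVP this step's barrier goes from 75.9 kcal/mol to 76.0 kcal/mol: by +0.1 kcal/mol. Its class, 46 steps computed alike, has a median of -0.8 kcal/mol for that change, with eight of ten from -3.0 kcal/mol to +0.3 kcal/mol: this step lies inside that span. Here the allowance outweighs the class's median move, -0.8 kcal/mol; what carries over to a next step computed alike is the barrier at M06-2X/def2-TZVP plus the class's median, with an allowance of 2.2 kcal/mol, as an estimate of the barrier at ωB97M-V/def2-TZVP: eight of ten or more of the counted steps lay inside. If nothing is added, this step's barrier at M06-2X/def2-TZVP is 0.1 kcal/mol off the one at ωB97M-V/def2-TZVP; with the median added the sum reads 75.1 kcal/mol and misses by 0.9 kcal/mol: within the allowance; on this step the median added makes the miss larger, not smaller. This step is itself among the 46 steps counted.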